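Let us put the two structures on the board and begin where the forecaster began. The forecaster thought at once of a cycloaddition in which the sulfur-bearing alkene would act as the nucleophile. It reasoned that the methylsulfanyl group should push up the highest occupied orbital of the alkene, and that this orbital should carry its weight on the terminal methylene carbon. The forecaster argued that the carbon end of the other molecule would pair with that methylene carbon, so the carbon-carbon contact was expected to be the tighter of the two at the saddle point. The forecaster also reasoned that sulfur could steady a partial positive charge on the carbon next to it, and that the carbon-oxygen contact should therefore stay long. For the height of the climb, the forecaster assumed that additions of this kind to plain alkenes would set the scale, and it thought that the sulfur group and the fluorinated ring should take a bit off that. The forecaster judged that a strongly exothermic reaction with two long contacts should have an early transition state.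

Now we read the drawing itself. To fix the names, partner A is `[O-:9][N+:8]#[C:5]c1cccc(F)c1`, which bears C5, N8 and O9, and partner B is `[CH2:3]=[CH:2]SC`, which bears C2 and C3. The whole change is `Fc1cccc([C:5]#[N+:8][O-:9])c1.CS[CH:2]=[CH2:3]>>CS[C@H:2]1[O:9][N:8]=[C:5](c2cccc(F)c2)[CH2:3]1`. C5-C3 forms and O9-C2 forms, so a ring closes. In the product `CS[C@@H:2]1[CH2:3][C:5](c2cccc(F)c2)=[N:8][O:9]1` that ring holds C2, C3, C5, N8 and O9, with the methylsulfanyl group on C2 and the fluorophenyl group on C5. The triple bond C5-N8 drops to a double bond, and C3-C2 drops to a single bond.

What does the saddle point look like? The reacting atoms form a ring of five atoms there, and the optimised structure has a single imaginary frequency of 366i cm-1. We start with the carbon-carbon contact, where the calculation finds C5-C3 measuring 2.20 Å at the transition state. The forecast of 2.20 Å for C5-C3 was exactly right, which counts as a hit. At the far end of the path we have C5-C3 measuring 1.51 Å at the product end of the path. We move across the ring to the oxygen side, which shows O9-C2 measuring 2.53 Å at the transition state. On this second distance, the forecast of 2.50 Å for O9-C2 was 0.03 Å too short, which counts as a hit. Once the ring is closed we read O9-C2 measuring 1.44 Å at the product end of the path.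

Lengths are one measure, and electrons shared are another. Before we use the second, a word on terms: by bond order is meant the Wiberg bond order in the IAO basis, by charge the IAO charge, at B3LYP-D3(BJ)/def2-SVP. In these terms C5-C3 has made 30% of its change in bond order at the transition state, and O9-C2 has made 17% of its change in bond order. Within the imaginary mode, of the stretching of the two forming bonds in the imaginary mode, C5-C3 makes up 73%. For the pair, on average the two forming bonds stand at 24% of their change in bond order at the transition state. As to where on the path the saddle point sits, the blind forecast that the transition state would be early holds: the transition state is early.

How do the two molecules pay for getting there? Here we need energies, and our convention is this: the level is ωB97M-V/def2-TZVP//B3LYP-D3(BJ)/def2-SVP in the gas phase and the energies are given in electronic energy, unless something else is named; a barrier is counted from the separated molecules. Splitting the saddle point into its two bent fragments, we see that the electronic distortion energy of partner A at B3LYP-D3(BJ)/def2-SVP in the gas phase, 16.6 kcal/mol, is larger than that of partner B, 3.1 kcal/mol. Against that cost stands an electronic interaction energy of -14.6 kcal/mol between the two distorted partners at the transition state at B3LYP-D3(BJ)/def2-SVP in the gas phase. On the orbital side, the gap from the HOMO of partner A to the LUMO of partner B at B3LYP-D3(BJ)/def2-SVP, 6.8 eV, is larger than the gap from the HOMO of partner B to the LUMO of partner A at B3LYP-D3(BJ)/def2-SVP, 4.0 eV. The flow of electrons is small in size, and partner B has given up 0.08 e of charge at the transition state.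

Across the whole reaction the computed balance is a reaction energy in electronic energy between the separate, relaxed molecules of the two sides at ωB97M-V/def2-TZVP//B3LYP-D3(BJ)/def2-SVP in the gas phase that comes to -52.1 kcal/mol. That leaves the climb. With the geometry method alone we get a barrier in electronic energy above the separated molecules at B3LYP-D3(BJ)/def2-SVP in the gas phase that comes to 5.2 kcal/mol. The refined energies yield a barrier in electronic energy above the separated molecules at ωB97M-V/def2-TZVP//B3LYP-D3(BJ)/def2-SVP in the gas phase that comes to 10.8 kcal/mol. For this last quantity, the blind forecast of 12.0 kcal/mol for the barrier in electronic energy above the separated molecules at ωB97M-V/def2-TZVP//B3LYP-D3(BJ)/def2-SVP in the gas phase was 1.2 kcal/mol too high, which counts as a hit.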